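Start with the groups on and next to the reacting atoms, as drawn in `O=c1o[c:2](-c2ccccc2)[cH:1][cH:3][cH:9]1.CC(=O)[C:6]#[CH:4]>>CC(=O)[C:6]1=[CH:4][C@@:2]2(c3ccccc3)OC(=O)[C@@H:9]1[CH:3]=[CH:1]2`. As drawn, from left to right, this step is a Diels-Alder reaction of a 2-pyrone with an alkyne. The pyrone is a six-membered ring of five carbons and one oxygen, closed through an ester link, the lactone. In `O=c1o[c:2](-c2ccccc2)[cH:1][cH:3][cH:9]1`, C2 carries the phenyl group and is bonded to the ring oxygen. C9 stands at the other end of the four-carbon run C2, C1, C3, C9; it carries a hydrogen and is bonded to the lactone carbonyl carbon. C1 and C3, between them, each carry one hydrogen. In the alkyne `CC(=O)[C:6]#[CH:4]`, the triple bond joins C6 and C4. C6 carries the acetyl group, and C4 is the terminal carbon with its hydrogen.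

The two molecules join end to end. C2-C4 forms, linking the phenyl-bearing carbon to the terminal alkyne carbon. C9-C6 forms, linking the carbon next to the lactone carbonyl to the acetyl-bearing carbon. Two bonds form, and none breaks. Within the run of four carbons, C1-C2 drops to a single bond, C9-C3 drops to a single bond, and C3-C1 rises to a double bond. C6-C4 goes from a triple bond to a double bond. The lactone carbonyl carbon, the ring oxygen, the phenyl ring and the acetyl group take part in no bond change as drawn.

The product `CC(=O)[C:6]1=[CH:4][C@:2]2(c3ccccc3)[CH:1]=[CH:3][C@H:9]1C(=O)O2` is a bridged bicyclic lactone. Its new ring is six-membered and all carbon, and the old ester link spans that ring as a bridge. C2 now bears the phenyl group, the ring oxygen, C1 and C4. C9 now bears its hydrogen, the lactone carbonyl carbon, C3 and C6. The geometries come from B3LYP-D3(BJ)/def2-SVP; the barriers, electronic energies in the gas phase, count from the separated molecules. 19.4 kcal/mol at M06-2X/def2-TZVP, 18.5 kcal/mol at ωB97M-V/def2-TZVP: this step's barrier moves by -0.9 kcal/mol between the two. For that change the class's median is -0.6 kcal/mol over 77 steps computed alike; eight of ten lie between -0.9 kcal/mol and +0.1 kcal/mol; this step lies at the lower edge of that span. For a next step of this class computed alike: add the class's median to the barrier at M06-2X/def2-TZVP and allow for 0.7 kcal/mol: in eight of ten or more of these steps the sum lay that near the barrier at ωB97M-V/def2-TZVP. For this step too the sum came within the allowance: 18.8 kcal/mol, 0.3 kcal/mol from its barrier at ωB97M-V/def2-TZVP; with nothing added the two barriers lie 0.9 kcal/mol apart; this step is itself among the 77 steps counted.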